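Two bonds have to be made in `CC[C:7](=[CH2:5])[CH:1]=[O:3].C1C[CH:8]=[CH:9]1>>CC[C:7]1=[CH:1][O:3][C@@H:8]2CC[C@@H:9]2[CH2:5]1`: C5-C9 and O3-C8. No bond breaks outright; C1-O3, C5-C7 and C9-C8 each drop to a single bond, and C7-C1 rises to a double bond.

The step drawn here, read from left to right, is a hetero-Diels-Alder reaction of a heterodiene with an alkene.

Which molecule supplies which atoms? The heterodiene is `[CH2:5]=[C:7]([CH:1]=[O:3])CC`, an aldehyde: O3 is double-bonded to C1, C1 carries one hydrogen and is joined to C7, and C7 is double-bonded to the methylene end C5. The alkene is `[CH:8]1=[CH:9]CC1`, cyclobutene: C8 and C9 are its two doubly bonded carbons, each with one hydrogen, and two methylene groups complete its four-membered ring.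

What sits at the reacting atoms beyond that? C7 carries an ethyl group, the one substituent besides hydrogen on the chain O3, C1, C7, C5. C5 bears two hydrogens. On the alkene, C8 and C9 each hold one of the two ring methylene groups.

How do the reacting atoms stand at the saddle point? There O3, C1, C7, C5, C9 and C8 form a ring of six atoms, and the transition state is endo.

What is new in the product `CC[C:7]1=[CH:1][O:3][C@@H:8]2CC[C@@H:9]2[CH2:5]1`? A six-membered ring containing O3 has closed, and it shares C9-C8 with the four-membered ring of cyclobutene. C8 now bears O3, C9 now bears C5, and each of the two is a stereocentre as drawn.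

Both barriers are electronic energies in the gas phase, counted from the separated molecules, on geometries from B3LYP-D3(BJ)/def2-SVP. This step's barrier is 16.7 kcal/mol at B3LYP-D3(BJ)/def2-SVP and 20.3 kcal/mol at B3LYP-D3(BJ)/def2-TZVP: it moves by +3.6 kcal/mol. Its class, 153 steps computed alike, has a median of +3.8 kcal/mol for that change, with eight of ten from +3.0 kcal/mol to +4.5 kcal/mol: this step lies inside that span. The barrier at B3LYP-D3(BJ)/def2-SVP with the class's median added came within 0.8 kcal/mol of the barrier at B3LYP-D3(BJ)/def2-TZVP in eight of ten or more of these steps: allow for as much on a next step of the class. On this step itself 16.7 kcal/mol with the median added gives 20.5 kcal/mol, 0.2 kcal/mol from the 20.3 kcal/mol at B3LYP-D3(BJ)/def2-TZVP: within that allowance; without the median added the miss is 3.6 kcal/mol; this step is one of the 153 steps counted.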